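`C=[C:2]([O:3][CH:9]=O)[NH:1]N`

What has to happen to the bonds? N1-C9 forms, C9-O3 breaks, and N1-C2 breaks. That is the whole list of single bonds made and cut, and it can be read from `C=[C:2]([O:3][CH:9]=O)[NH:1]N>>C=[C:2]=[O:3].N[NH:1][CH:9]=O`. In the reactant `C=[C:2]([O:3][CH:9]=O)[NH:1]N`, C2 carries a methylene end, the nitrogen N1 of a hydrazine unit, and the oxygen O3. O3 in turn holds the formyl carbon C9. The formyl group therefore leaves O3 and arrives on N1, while N1 lets go of C2. What remains of the carbon skeleton is `C=[C:2]=[O:3]`, in which C2-O3 rises to a double bond. The other fragment is `NNC=O`, with the formyl group now on nitrogen.

Which atoms take part at the saddle point? N1, C2, O3 and C9, and there the reacting atoms form a ring of four atoms.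

The structures say which bonds change. They are silent on the height of the climb, and a height means nothing until its conventions are fixed. What kind of energy is meant, where is its zero, and where were the geometries found? For this text, what follows is electronic energy at B3LYP-D3(BJ)/def2-SVP in the gas phase wherever nothing else is named, with each barrier counted from the minimum at the reactant end of the path.

How high is the barrier at the level of the geometries themselves? The calculation gives a barrier of 27.9 kcal/mol in electronic energy above the minimum at the reactant end of the path at B3LYP-D3(BJ)/def2-SVP in the gas phase. And what separates the two ends of the path? The same calculation gives a 0.4 kcal/mol reaction energy in electronic energy between the minima at the two ends of the path at B3LYP-D3(BJ)/def2-SVP in the gas phase.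

A sceptic now asks how much of that number belongs to the molecule and how much to the level. The saddle point and the minima on both sides stay as optimised, and each further level is a single point on them.

What does the closest relative in name give? It yields a barrier of 28.9 kcal/mol in electronic energy above the minimum at the reactant end of the path at B3LYP/def2-SVP//B3LYP-D3(BJ)/def2-SVP in the gas phase. For the two ends it yields a -0.3 kcal/mol reaction energy in electronic energy between the minima at the two ends of the path at B3LYP/def2-SVP//B3LYP-D3(BJ)/def2-SVP in the gas phase.

What comes from the next level? The calculation gives a barrier of 30.2 kcal/mol in electronic energy above the minimum at the reactant end of the path at M06-2X/def2-TZVP//B3LYP-D3(BJ)/def2-SVP in the gas phase, along with a 2.3 kcal/mol reaction energy in electronic energy between the minima at the two ends of the path at M06-2X/def2-TZVP//B3LYP-D3(BJ)/def2-SVP in the gas phase. As for the distance from the starting value, in electronic energy in the gas phase, the change from B3LYP-D3(BJ)/def2-SVP to M06-2X/def2-TZVP//B3LYP-D3(BJ)/def2-SVP raises the barrier, counted from the minimum at the reactant end of the path, by 2.3 kcal/mol.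

One level remains to be asked. It gives a barrier of 28.3 kcal/mol in electronic energy above the minimum at the reactant end of the path at ωB97M-V/def2-TZVP//B3LYP-D3(BJ)/def2-SVP in the gas phase, and for the two ends a 1.0 kcal/mol reaction energy in electronic energy between the minima at the two ends of the path at ωB97M-V/def2-TZVP//B3LYP-D3(BJ)/def2-SVP in the gas phase. Set against the level of the geometries, in electronic energy in the gas phase, the change from B3LYP-D3(BJ)/def2-SVP to ωB97M-V/def2-TZVP//B3LYP-D3(BJ)/def2-SVP moves the barrier, counted from the minimum at the reactant end of the path, by 0.5 kcal/mol, which counts as about the same.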